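Take the structures as drawn: `C[C@:7]12[C@H](C3CCC3)C[C@H:8]([CH:4]=[N:1]1)[N:3]=[N:2]2>>C[C:7]1=[N:1][CH:4]=[CH:8]C[C@H]1C1CCC1.[N:3]#[N:2]`. C7 carries a methyl group and stands next to the ring carbon that bears the cyclobutyl group. C7 is also bonded to N1 and N2. C8 carries one hydrogen and is bonded to N3, to C4 and to a ring methylene. What must change can be read from the two sides. C7-N2 and N3-C8 break, C7-N1 and C8-C4 rise to double bonds, C4-N1 drops to a single bond, and N2-N3 becomes the triple bond of dinitrogen. As drawn, from left to right, this step is a retro-Diels-Alder loss of dinitrogen from the bicyclic adduct of an azine and an alkene.

What should such a step cost, and what should it pay? The forecaster reasoned that the new triple bond and the conjugated product ring should make the reaction energy strongly negative. It thought that the double bond between C4 and N1 would ease the path, since it ends up in the conjugated product. The forecaster argued that the methyl group on C7 should weaken C7-N2. It expected these features to moderate the barrier of the dinitrogen loss.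

Before any number can be weighed, one has to know what it is counted against. Barriers are counted from the reactant at its lowest located minimum; unless something else is named they are given in electronic energy, in the gas phase, at ωB97M-V/def2-TZVP//B3LYP-D3(BJ)/def2-SVP. So how high is the saddle point? The calculation arrives at a barrier in electronic energy above the reactant at its lowest located minimum at ωB97M-V/def2-TZVP//B3LYP-D3(BJ)/def2-SVP in the gas phase that comes to 10.4 kcal/mol. The blind forecast of 30.0 kcal/mol for the barrier in electronic energy above the reactant at its lowest located minimum at ωB97M-V/def2-TZVP//B3LYP-D3(BJ)/def2-SVP in the gas phase was 19.6 kcal/mol too high.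

What does the whole step yield once the two products have separated? The answer on the product side is a reaction energy in electronic energy between the separate, relaxed molecules of the two sides at ωB97M-V/def2-TZVP//B3LYP-D3(BJ)/def2-SVP in the gas phase that comes to -34.8 kcal/mol. On the energy of the whole step, the blind forecast of -46.0 kcal/mol for the reaction energy in electronic energy between the separate, relaxed molecules of the two sides at ωB97M-V/def2-TZVP//B3LYP-D3(BJ)/def2-SVP in the gas phase was 11.2 kcal/mol too low.

A sceptic next asks how much of the barrier belongs to the chosen method. The test is to keep the geometries and change only the method that prices them. The barrier in electronic energy above the reactant at its lowest located minimum in the gas phase, always with the saddle point and the minima on both sides as optimised at B3LYP-D3(BJ)/def2-SVP, comes to 7.1 kcal/mol at B3LYP-D3(BJ)/def2-SVP, 6.8 kcal/mol at B3LYP-D3(BJ)/6-31G(d), 9.6 kcal/mol at PBE0-D3(BJ)/def2-TZVP, 11.8 kcal/mol at ωB97X-D/def2-SVP and 10.4 kcal/mol at ωB97M-V/def2-TZVP.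

Each departure from the level of the geometries can then be taken on its own. To begin with, going from B3LYP-D3(BJ)/def2-SVP to B3LYP-D3(BJ)/6-31G(d)//B3LYP-D3(BJ)/def2-SVP, in electronic energy in the gas phase, moves the barrier, counted from the reactant at its lowest located minimum, by 0.2 kcal/mol, which counts as about the same. Next, going from B3LYP-D3(BJ)/def2-SVP to PBE0-D3(BJ)/def2-TZVP//B3LYP-D3(BJ)/def2-SVP, in electronic energy in the gas phase, raises the barrier, counted from the reactant at its lowest located minimum, by 2.5 kcal/mol. Then, going from B3LYP-D3(BJ)/def2-SVP to ωB97X-D/def2-SVP//B3LYP-D3(BJ)/def2-SVP, in electronic energy in the gas phase, raises the barrier, counted from the reactant at its lowest located minimum, by 4.7 kcal/mol.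

One question remains: what happens to the same saddle point once a continuum surrounds the molecule? Two solvents and two models are on hand, and each pairing needs its own answer. For the first solvent, going from the gas phase to a conductor-like polarizable continuum model of acetonitrile at B3LYP-D3(BJ)/def2-SVP, in electronic energy, raises the barrier, counted from the reactant at its lowest located minimum, by 1.8 kcal/mol. With the other model of that solvent, going from the gas phase to the SMD (solvation model based on density) continuum model of acetonitrile at B3LYP-D3(BJ)/def2-SVP, in electronic energy, raises the barrier, counted from the reactant at its lowest located minimum, by 2.2 kcal/mol. For the second solvent, going from the gas phase to a conductor-like polarizable continuum model of toluene at B3LYP-D3(BJ)/def2-SVP, in electronic energy, moves the barrier, counted from the reactant at its lowest located minimum, by 1.0 kcal/mol, which counts as about the same. With its other model, going from the gas phase to the SMD (solvation model based on density) continuum model of toluene at B3LYP-D3(BJ)/def2-SVP, in electronic energy, raises the barrier, counted from the reactant at its lowest located minimum, by 1.1 kcal/mol.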